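I start from the drawn step: `c1cc([C@H:4]2O[CH2:1][CH:5]=[CH:6]2)ccn1>>c1cc(-[c:4]2o[cH:1][cH:5][cH:6]2)ccn1.[H][H]`. H4-H1 has to form. H4-C4 has to break, and so does C1-H1. Now the ring. It has five atoms: C4, the oxygen, C1, C5 and C6. C4 and C1 are both bonded to the oxygen, and each gives up one hydrogen. C4 also carries the pyridine ring, which stays as drawn. C4-C6 gains double-bond character. C5-C1 gains double-bond character. C6-C5 drops to a single bond. As drawn, from left to right, this step is a loss of dihydrogen from a five-membered ring (a 1,4-elimination across the ring).

Three questions stay open. How high is the saddle point of this step? How far does that number differ from level to level? And how much energy lies between the two sides?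

The geometries come from one level, B3LYP-D3(BJ)/def2-SVP: the saddle point and the minima on both sides were optimised there. Every other level I use is a single point on those geometries. Energies are given in electronic energy at B3LYP-D3(BJ)/def2-SVP in the gas phase, unless something else is named, and a barrier is counted from the reactant at its lowest located minimum.

I take the geometry's own level now. For this step the calculation finds a barrier in electronic energy above the reactant at its lowest located minimum at B3LYP-D3(BJ)/def2-SVP in the gas phase that comes to 48.5 kcal/mol. Next I change the basis set alone. That single point brings a barrier in electronic energy above the reactant at its lowest located minimum at B3LYP-D3(BJ)/def2-TZVP//B3LYP-D3(BJ)/def2-SVP in the gas phase that comes to 50.0 kcal/mol. Then I return to the opening basis set with a new functional. This single point comes out with a barrier in electronic energy above the reactant at its lowest located minimum at PBE0-D3(BJ)/def2-SVP//B3LYP-D3(BJ)/def2-SVP in the gas phase that comes to 47.5 kcal/mol.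

Now the two sides of the step. I keep the same order of levels. I begin with a reaction energy of 7.2 kcal/mol in electronic energy between the separate, relaxed molecules of the two sides at B3LYP-D3(BJ)/def2-SVP in the gas phase. With the basis set changed, I get a reaction energy of 6.9 kcal/mol in electronic energy between the separate, relaxed molecules of the two sides at B3LYP-D3(BJ)/def2-TZVP//B3LYP-D3(BJ)/def2-SVP in the gas phase. The third level brings a reaction energy of 10.5 kcal/mol in electronic energy between the separate, relaxed molecules of the two sides at PBE0-D3(BJ)/def2-SVP//B3LYP-D3(BJ)/def2-SVP in the gas phase.

Last, I set a barrier against the geometry's own level. I have one shift to state, the one for the basis set. In electronic energy in the gas phase, the change from B3LYP-D3(BJ)/def2-SVP to B3LYP-D3(BJ)/def2-TZVP//B3LYP-D3(BJ)/def2-SVP raises the barrier, counted from the reactant at its lowest located minimum, by 1.5 kcal/mol.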